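Before any number is quoted, what is there to see? The reactant `NC(=O)[C:4](/[CH:7]=[CH:5]\[CH:1]=[CH2:6])=[O:3]` carries a primary amide group on the ketone carbon C4, whose oxygen is O3. On the other side of C4 stands the chain C7, C5, C1 and the terminal methylene C6, with double bonds drawn at C5-C7 and at C6-C1. The product `NC(=O)[C:4]1=[CH:7][CH:5]=[CH:1][CH2:6][O:3]1` is a six-membered ring holding one oxygen, and the amide group still sits on C4.

Which bonds have to change for that? C6-O3 forms and closes the ring. C4-O3 drops to a single bond, C7-C4 rises to a double bond, C5-C7 drops to a single bond, C1-C5 rises to a double bond, and C6-C1 drops to a single bond. Everything happens in one molecule and in one step.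

How high is the saddle point, and how high in which sense? A barrier is a number only once its convention is fixed, and here the level is ωB97M-V/def2-TZVP//B3LYP-D3(BJ)/def2-SVP in the gas phase and the energies are given in electronic energy, unless something else is named; a barrier is counted from the reactant at its lowest located minimum. In these terms the ring closure has a barrier of 22.1 kcal/mol in electronic energy above the reactant at its lowest located minimum at ωB97M-V/def2-TZVP//B3LYP-D3(BJ)/def2-SVP in the gas phase.

That figure ignores the vibrations. What does the zero-point energy do to it? The frequencies say that going from electronic energy to electronic energy with zero-point energy at B3LYP-D3(BJ)/def2-SVP in the gas phase moves the barrier, counted from the reactant at its lowest located minimum, by 0.1 kcal/mol, which counts as about the same. And the thermal terms of the enthalpy? With them the calculation arrives at a barrier of 21.2 kcal/mol in enthalpy above the reactant at its lowest located minimum at ωB97M-V/def2-TZVP//B3LYP-D3(BJ)/def2-SVP in the gas phase.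

What happens once the entropy term enters? Here going from electronic energy to free energy (harmonic, 1 atm) at B3LYP-D3(BJ)/def2-SVP in the gas phase raises the barrier, counted from the reactant at its lowest located minimum, by 1.1 kcal/mol. A sceptic then asks how much of this rests on treating soft vibrations as harmonic. The correction after Grimme places the entropy of each vibration between that of a harmonic oscillator and that of a free rotor, closer to the rotor the softer the vibration is, while zero-point energy and enthalpy remain harmonic. Treated this way, the step shows a barrier of 22.9 kcal/mol in free energy (low modes after Grimme, 1 atm) above the reactant at its lowest located minimum at ωB97M-V/def2-TZVP//B3LYP-D3(BJ)/def2-SVP in the gas phase.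

Does the standard state matter for a step in which one molecule becomes one molecule? At the other standard state the computed value is a barrier of 22.9 kcal/mol in free energy (low modes after Grimme, 1 M) above the reactant at its lowest located minimum at ωB97M-V/def2-TZVP//B3LYP-D3(BJ)/def2-SVP in the gas phase. The same question can be put to the purely harmonic treatment, for which the result is a barrier of 23.2 kcal/mol in free energy (harmonic, 1 M) above the reactant at its lowest located minimum at ωB97M-V/def2-TZVP//B3LYP-D3(BJ)/def2-SVP in the gas phase. Beside it stands the number that started this line of questions, a barrier of 23.2 kcal/mol in free energy (harmonic, 1 atm) above the reactant at its lowest located minimum at ωB97M-V/def2-TZVP//B3LYP-D3(BJ)/def2-SVP in the gas phase.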